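In `Cl[C:1]([CH:8]=[CH2:4])=[CH2:6].C[CH:9]=[S:5]>>C[C@@H:9]1[CH2:4][CH:8]=[C:1](Cl)[CH2:6][S:5]1`, the bonds to be made are C4-C9 and C6-S5; C4-C8, C1-C6 and C9-S5 each drops to a single bond, and C8-C1 rises to a double bond. The step drawn here, read from left to right, is a hetero-Diels-Alder reaction of a diene with a thiocarbonyl compound. The diene `[CH2:4]=[CH:8][C:1](=[CH2:6])Cl` is a chain of four carbons, C6, C1, C8 and C4, with methylene ends at C6 and C4; chlorine sits on C1 and a hydrogen on C8. The thiocarbonyl compound `C[CH:9]=[S:5]` has C9 bearing a methyl group and a hydrogen, and S5 carries no substituent. The product `C[C@@H:9]1[CH2:4][CH:8]=[C:1](Cl)[CH2:6][S:5]1` is a six-membered ring holding one sulfur, in which S5 now bears two carbons, C6 and C9, and C4 is a ring methylene attached to C9. On geometries from B3LYP-D3(BJ)/def2-SVP throughout: electronic energies in the gas phase, with barriers from the separated molecules. The barrier of this step: 6.1 kcal/mol at B3LYP-D3(BJ)/def2-SVP; 8.3 kcal/mol at B3LYP-D3(BJ)/def2-TZVP; the move, +2.2 kcal/mol. For that change the class's median is +3.6 kcal/mol over 148 steps computed alike; eight of ten lie between +2.6 kcal/mol and +4.5 kcal/mol; this step lies under the lower end of that span. The B3LYP-D3(BJ)/def2-TZVP barrier of a next step computed alike is estimated from its B3LYP-D3(BJ)/def2-SVP barrier by adding the class's median, and 1.0 kcal/mol is the allowance: the sum lay that near in eight of ten or more of the steps counted. The bare distance between this step's two barriers is 2.2 kcal/mol; after the median is added the sum, 9.7 kcal/mol, stands 1.4 kcal/mol away, outside the allowance. None of the 148 steps counted is this step.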